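`CC(C)(Cl)[C:7]#[CH:1].C1CO[BH:8]O1`

The alkyne carbon C7 carries a carbon with one chlorine and two methyl groups, and its partner C1 is a terminal carbon with one hydrogen. Boron B8 carries the hydrogen H8 and stands between the two oxygens of a five-membered ring. The step as drawn is `CC(C)(Cl)[C:7]#[CH:1].C1CO[BH:8]O1>>CC(C)(Cl)/[CH:7]=[CH:1]/[B:8]1OCCO1`. As drawn, from left to right, this step is a hydroboration of an alkyne by a free monomeric borane, boron and hydrogen adding to one side over four centres. Reading the two sides against each other, C1-B8 forms, C7-H8 forms and B8-H8 breaks. The triple bond between the two alkyne carbons becomes a double bond. The five-membered ring is drawn unchanged on both sides, and the chlorine and the two methyl groups stay where they are.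

The saddle point of this step and the minima on both sides were optimised at B3LYP-D3(BJ)/def2-SVP, and every other level here is a single point on those geometries. How high is the barrier at that level? What does the dispersion term contribute to it? How far does the number differ at other levels? Unless something else is named, an energy here is an electronic energy at B3LYP-D3(BJ)/def2-SVP in the gas phase and a barrier is counted from the separated molecules.

The shifts come ahead of the barriers themselves, beginning with the dispersion term. At B3LYP-D3(BJ)/def2-SVP, in electronic energy, the D3(BJ) dispersion term lowers the barrier, counted from the separated molecules, by 5.8 kcal/mol. Next comes a level with another functional and another basis set: with B3LYP-D3(BJ)/def2-SVP as the reference, M06-2X/6-31G(d)//B3LYP-D3(BJ)/def2-SVP moves the barrier, counted from the separated molecules, by no more than 0.6 kcal/mol, in electronic energy in the gas phase: the two values count as about the same. For the remaining level, which again changes both functional and basis set, with B3LYP-D3(BJ)/def2-SVP as the reference, ωB97M-V/def2-TZVP//B3LYP-D3(BJ)/def2-SVP gives a barrier, counted from the separated molecules, that is 1.5 kcal/mol higher, in electronic energy in the gas phase.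

The barriers themselves now stand in the same order of levels. On the geometries optimised at B3LYP-D3(BJ)/def2-SVP, the saddle point's and those of the minima on both sides, the barrier in electronic energy above the separated molecules in the gas phase comes to 30.8 kcal/mol at B3LYP-D3(BJ)/def2-SVP, 36.6 kcal/mol at B3LYP/def2-SVP, 31.4 kcal/mol at M06-2X/6-31G(d) and 32.3 kcal/mol at ωB97M-V/def2-TZVP.

There remains the energy between the two sides of the step. For the reaction as a whole, the calculation gives a reaction energy that comes to -55.5 kcal/mol in electronic energy between the separate, relaxed molecules of the two sides at B3LYP-D3(BJ)/def2-SVP in the gas phase. Next in the same order comes a reaction energy that comes to -51.1 kcal/mol in electronic energy between the separate, relaxed molecules of the two sides at B3LYP/def2-SVP//B3LYP-D3(BJ)/def2-SVP in the gas phase. The following single point gives a reaction energy that comes to -53.7 kcal/mol in electronic energy between the separate, relaxed molecules of the two sides at M06-2X/6-31G(d)//B3LYP-D3(BJ)/def2-SVP in the gas phase. The sequence ends with a reaction energy that comes to -52.0 kcal/mol in electronic energy between the separate, relaxed molecules of the two sides at ωB97M-V/def2-TZVP//B3LYP-D3(BJ)/def2-SVP in the gas phase.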